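Which bonds change in the step `COC[C:5]1=[CH:3][C@@H:7]2O[C@H:8]1[CH:1]=[CH:9]2>>COC[c:5]1[cH:3][cH:7]o[cH:8]1.[CH:9]#[CH:1]`, and how high is its barrier?

The reactant `COC[C:5]1=[CH:3][C@@H:7]2O[C@H:8]1[CH:1]=[CH:9]2` carries a methoxymethyl group on C5, and this is its one substituent. C3, the neighbour of C5, bears one hydrogen, and C1 and C9 bear one hydrogen each. C7 and C8 are the bridgehead carbons: each bears one hydrogen, and the bridging oxygen atom joins them. C3 is bonded to C7 and C5 to C8, while on the other side C9 is bonded to C7 and C1 to C8. The products are `COC[c:5]1[cH:3][cH:7]o[cH:8]1` and `C#C`.

The step drawn here, read from left to right, is a retro-Diels-Alder loss of an alkyne from a 7-oxanorbornadiene to a furan.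

The reactant is a six-membered carbon ring spanned by one oxygen atom, and it holds two carbon-carbon double bonds. As drawn, these lie between C3 and C5, on the substituted side, and between C1 and C9, on the side that bears hydrogen alone. Two bonds break, C7-C9 and C8-C1, and both join a bridgehead carbon to the unsubstituted side. In the same step C7-C3 rises to a double bond, C5-C8 rises to a double bond, and C3-C5 drops to a single bond. C1-C9 rises to a triple bond, with one hydrogen left on each of its carbons. The oxygen atom stays bonded to C7 and C8. The new ring is a furan, five-membered, with four carbons and this oxygen atom, and it bears the methoxymethyl group on C5.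

Counted from the reactant at its lowest located minimum: electronic energies, gas phase, geometries from B3LYP-D3(BJ)/def2-SVP throughout.

Between B3LYP/def2-SVP and B3LYP-D3(BJ)/def2-SVP this step's barrier moves by +0.1 kcal/mol: from 37.0 kcal/mol to 37.1 kcal/mol.

In its class, 153 steps computed alike, the same change comes to -0.1 kcal/mol in the median and to between -0.5 kcal/mol and +0.7 kcal/mol in eight of ten: this step lies inside that span.

The class's median move, -0.1 kcal/mol, is small: what counts on a next step of this class computed alike is the allowance: the barrier at B3LYP/def2-SVP with the median added came within 0.8 kcal/mol of the barrier at B3LYP-D3(BJ)/def2-SVP in eight of ten or more of these steps.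

For this step the sum is 36.9 kcal/mol and the barrier at B3LYP-D3(BJ)/def2-SVP 37.1 kcal/mol: 0.2 kcal/mol apart, within the allowance.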